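Notes to self: butadiene meets an alkene with an aldehyde on one end and a furan ring on the other. Read the structures first. The diene `[CH2:1]=[CH:3][CH:8]=[CH2:5]` carries hydrogens alone: C1 and C5 are bare methylene ends, and C3 and C8 are the inner carbons, each with one hydrogen. The groups are all on the alkene `O=C/[CH:7]=[CH:4]/c1ccco1`. C7 carries the aldehyde group, C4 carries the furan ring, and C7 and C4 are joined by the alkene double bond. With labels on the reacting atoms, the whole thing is `[CH2:1]=[CH:3][CH:8]=[CH2:5].O=C/[CH:7]=[CH:4]/c1ccco1>>O=C[C@H:7]1[CH2:1][CH:3]=[CH:8][CH2:5][C@@H:4]1c1ccco1`.

Now the bookkeeping. Two bonds form, C1-C7 and C5-C4. C3-C8 rises to a double bond. C1-C3 drops to a single bond, C8-C5 drops to a single bond, and C7-C4 drops to a single bond. Neither the aldehyde group nor the furan ring has a bond that changes. In the product the aldehyde group stands on ring carbon C7 and the furan ring on its neighbour C4.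

Then the fork. Both paths make these same bonds and arrive at the same drawn product, `O=C[C@H:7]1[CH2:1][CH:3]=[CH:8][CH2:5][C@@H:4]1c1ccco1`. What separates them is the name: one path is exo, the other endo. On each, the reacting atoms C1, C3, C8, C5, C4 and C7 form a ring of six atoms at the transition state, and the aldehyde group is s-cis to the reacting C7-C4 double bond.

The forecaster reasoned that a diene with bare ends would make tucking the aldehyde beneath it inexpensive. The forecaster argued that overlap of the carbonyl carbon with C3 and C8 would help the endo arrangement. It thought that attractive contacts between the aldehyde and the diene backbone would help as well. The forecaster expected that the endo path would have the lower barrier.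

The level is ωB97M-V/def2-TZVP//B3LYP-D3(BJ)/def2-SVP in the gas phase and the energies are given in electronic energy, unless something else is named; a barrier is counted from the separated molecules. On the barriers, the blind forecast that the endo path would have the lower barrier does not hold: the barrier in electronic energy above the separated molecules at ωB97M-V/def2-TZVP//B3LYP-D3(BJ)/def2-SVP in the gas phase on the exo path, 19.3 kcal/mol, and that on the endo path, 18.5 kcal/mol, are about the same. Put as one gap, the barrier in electronic energy above the separated molecules at ωB97M-V/def2-TZVP//B3LYP-D3(BJ)/def2-SVP in the gas phase of the endo path and that of the exo path lie 0.8 kcal/mol apart, which counts as about the same. The endo path and the exo path lie too close to name a winner.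

Next, the transition states themselves. By bond order is meant the Wiberg bond order in the IAO basis, at B3LYP-D3(BJ)/def2-SVP. The bonds to watch on both paths are C1-C7 and C5-C4. The two paths are about the same in the mean share of their change in bond order that the two forming bonds have made, the share of its change in bond order that C1-C7 has made, the share of its change in bond order that C5-C4 has made and the synchronicity, all at the transition state. For the place along the path, the transition state is early in both paths.

Now the product side. The reaction energy in electronic energy between the separate, relaxed molecules of the two sides at ωB97M-V/def2-TZVP//B3LYP-D3(BJ)/def2-SVP in the gas phase on the exo path, -40.5 kcal/mol, and that on the endo path, -40.5 kcal/mol, are about the same.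

One more look at the barriers: the barrier in electronic energy above the separated molecules at B3LYP-D3(BJ)/def2-SVP in the gas phase on the exo path, 13.7 kcal/mol, and that on the endo path, 13.1 kcal/mol, are about the same.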